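`C[Si](C)(C)/[CH:4]=[CH:2]/[CH2:5][B:6](F)F`

I read the drawing before anything else. Two fluorines sit on boron B6. B6 sits on C5, a methylene carbon. C5 is joined to C2, and C2 is double-bonded to C4. C4 carries the trimethylsilyl group and one hydrogen. So the boron and the silicon stand at opposite ends of a three-carbon chain. Here is the step: `C[Si](C)(C)/[CH:4]=[CH:2]/[CH2:5][B:6](F)F>>C[Si](C)(C)[C@H:4]([CH:2]=[CH2:5])[B:6](F)F`. On the right, B6 sits on C4. That carbon now holds boron, silicon, hydrogen and C2, and C5 has become a terminal methylene. I commit to the bond changes. B6-C5 breaks and B6-C4 forms. C2-C4 drops to a single bond and C5-C2 rises to a double bond. As drawn, from left to right, this step is a 1,3-borotropic shift of an allylboron compound.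

How hard should that be? The forecaster reasoned that the lone pairs of the two fluorines would feed the empty p orbital of boron. That should make boron a weak acceptor, and its bridging of C4 and C5 in the transition state should suffer. The barrier was expected to be pushed up against the shifts of more acidic boranes. The forecaster judged that the silyl group would have effects that roughly cancel.

And the energy of the two ends? The forecaster argued that the reactant would gain from its internal alkene next to silicon. The terminal alkene of the product was expected to be less stable, and the two large groups on C4 should add a cost. The forecaster concluded that these losses would outweigh any small gain from silicon and boron on one carbon, and that the step would run uphill.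

Now I fix the convention. The level is ωB97M-V/def2-TZVP//B3LYP-D3(BJ)/def2-SVP in the gas phase and the energies are given in electronic energy, unless something else is named; a barrier is counted from the reactant at its lowest located minimum. The climb to the saddle point comes out as a barrier in electronic energy above the reactant at its lowest located minimum at ωB97M-V/def2-TZVP//B3LYP-D3(BJ)/def2-SVP in the gas phase that comes to 28.7 kcal/mol. The blind forecast of 24.0 kcal/mol for the barrier in electronic energy above the reactant at its lowest located minimum at ωB97M-V/def2-TZVP//B3LYP-D3(BJ)/def2-SVP in the gas phase lies 4.7 kcal/mol under the calculated value.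

Where does the count start? The minimum at the reactant end of the path is a starting point of its own. Counting from it, the calculation has a barrier in electronic energy above the minimum at the reactant end of the path at ωB97M-V/def2-TZVP//B3LYP-D3(BJ)/def2-SVP in the gas phase that comes to 28.6 kcal/mol.

Next I hold the structures still and change the method. Keeping the structures of the saddle point and of the minima on both sides as B3LYP-D3(BJ)/def2-SVP gave them, the barrier in electronic energy above the reactant at its lowest located minimum in the gas phase is 29.1 kcal/mol at B3LYP-D3(BJ)/def2-SVP, 25.7 kcal/mol at M06-2X/6-31G(d), 26.9 kcal/mol at M06-2X/def2-TZVP, 26.8 kcal/mol at ωB97X-D/def2-SVP and 28.7 kcal/mol at ωB97M-V/def2-TZVP. I take the shifts one at a time. Going from B3LYP-D3(BJ)/def2-SVP to M06-2X/6-31G(d)//B3LYP-D3(BJ)/def2-SVP, in electronic energy in the gas phase, lowers the barrier, counted from the reactant at its lowest located minimum, by 3.4 kcal/mol. Then going from B3LYP-D3(BJ)/def2-SVP to M06-2X/def2-TZVP//B3LYP-D3(BJ)/def2-SVP, in electronic energy in the gas phase, lowers the barrier, counted from the reactant at its lowest located minimum, by 2.2 kcal/mol. And going from B3LYP-D3(BJ)/def2-SVP to ωB97X-D/def2-SVP//B3LYP-D3(BJ)/def2-SVP, in electronic energy in the gas phase, lowers the barrier, counted from the reactant at its lowest located minimum, by 2.3 kcal/mol.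

Now I go to where the step leads. The step ends on a reaction energy in electronic energy between the minima at the two ends of the path at ωB97M-V/def2-TZVP//B3LYP-D3(BJ)/def2-SVP in the gas phase that comes to -3.9 kcal/mol. I also note a reaction energy in electronic energy between the minima at the two ends of the path at B3LYP-D3(BJ)/def2-SVP in the gas phase that comes to -4.4 kcal/mol. I write down a reaction energy in electronic energy between the separate, relaxed molecules of the two sides at ωB97M-V/def2-TZVP//B3LYP-D3(BJ)/def2-SVP in the gas phase that comes to -3.7 kcal/mol. The blind forecast of 3.0 kcal/mol for the reaction energy in electronic energy between the separate, relaxed molecules of the two sides at ωB97M-V/def2-TZVP//B3LYP-D3(BJ)/def2-SVP in the gas phase lies 6.7 kcal/mol over the calculated value.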